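`O=c1o[cH:4][c:6](-c2ccccc2)[cH:8][cH:5]1.[CH:1]#[CH:9]>>O=C1O[C@H:4]2[C:6](c3ccccc3)=[CH:8][C@@H:5]1[CH:1]=[CH:9]2`

`O=c1o[cH:4][c:6](-c2ccccc2)[cH:8][cH:5]1.FC(F)[C:9]#[CH:1]>>O=C1O[C@@H:4]2[C:6](c3ccccc3)=[CH:8][C@H:5]1[CH:1]=[C:9]2C(F)F`

As drawn, from left to right, either reaction is a Diels-Alder reaction of a 2-pyrone with an alkyne.

One thing differs between these two drawings: in the hydrogen member, C9 of the alkyne carries a hydrogen, and in the difluoromethyl member, C9 carries a difluoromethyl group. C9 is itself a reacting atom: it takes on a new bond in both members, and the difluoromethyl group sits directly on it. C1, the other alkyne carbon, carries a hydrogen in both members.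

The pyrone partner is the same in both. It is a six-membered ring holding one oxygen and a carbonyl carbon, closed as a cyclic ester. Going round from the ring oxygen you meet C4, C6 with its phenyl group, C8, C5 and then the carbonyl carbon. C4 and C5 are the two pyrone carbons that react.

Two bonds form, C5-C1 and C4-C9, and none breaks. Within the pyrone, C5-C8 and C6-C4 drop to single bonds and C8-C6 rises to a double bond. C1-C9 starts as a triple bond and ends as a double bond.

Each product is a bridged bicyclic lactone with C4 and C5 as its bridgeheads. Three bridges join them: the ester unit, the double bond C8-C6 and the double bond C1-C9.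

The numbers compared are electronic energies in the gas phase; gaps of 1.0 kcal/mol or less are left uncalled; for either member a barrier is the height above the separated molecules; each structure is the one optimised at B3LYP-D3(BJ)/def2-SVP, whatever the level of its energy.

The hydrogen member's barrier stands at 21.5 kcal/mol and the difluoromethyl member's at 19.1 kcal/mol at M06-2X/def2-TZVP: the difluoromethyl member has the lower one, by 2.4 kcal/mol.

The hydrogen member comes to a barrier of 21.4 kcal/mol at ωB97M-V/def2-TZVP, the difluoromethyl member to one of 18.4 kcal/mol; the gap is 3.0 kcal/mol, and the lower barrier is the difluoromethyl member's.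

Between M06-2X/def2-TZVP and ωB97M-V/def2-TZVP the two barriers move by -0.1 kcal/mol (the hydrogen member) and -0.7 kcal/mol (the difluoromethyl member); taken as the difluoromethyl member's barrier less the hydrogen member's, the gap is -2.4 kcal/mol at M06-2X/def2-TZVP and -3.0 kcal/mol at ωB97M-V/def2-TZVP, a move of 0.6 kcal/mol.

Across 533 counted pairs of 315 reactions in this class, barriers move by 0.5 kcal/mol in the median, gaps by 0.3 kcal/mol, each taken without its sign; in eight of ten pairs the gap moves by 0.6 kcal/mol at most; 319 of the pairs have a gap that is called at M06-2X/def2-TZVP: at ωB97M-V/def2-TZVP the order is kept in 273 of these, turned round in none and too close to call in 46; this pair is one of those counted.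

Where a further pair of the class comes in, what the gap is at M06-2X/def2-TZVP serves as the estimate at ωB97M-V/def2-TZVP, and 0.6 kcal/mol is what eight of ten keep within; the barriers themselves move somewhat further: 0.5 kcal/mol in the median against 0.3 kcal/mol, less than twice as far; the 0.6 kcal/mol comes from the spread of the gaps' moves and holds nothing of the error of either level.

With 0.6 kcal/mol, the move of this pair's gap lies within the 0.6 kcal/mol that eight of ten keep; the pair's order holds: the difluoromethyl member has the lower barrier at M06-2X/def2-TZVP and at ωB97M-V/def2-TZVP.

How often such an estimate holds was counted on some computed cases of the class; for further cases it may hold less often.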